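`N[C@@:7]12[C@H]3[C@@H:1]4[C@@H]([C@@H:6]41)[C@:2]32N`

The bonds to be made and broken all lie among C1, C2, C6 and C7 in this step: `N[C@@:7]12[C@H]3[C@@H:1]4[C@@H]([C@@H:6]41)[C@:2]32N>>N[C:7]1=[CH:6][C@@H]2[C@@H:1]3[C@H]1[C@:2]23N`. Its class: steps of two public data sets, computed anew, in which bonds between the same elements form, break and change their order in the same pattern.

The reactant is a prismane carrying two amino groups. Its six carbons make up two three-membered rings, joined to each other by three bonds, and every carbon has three bonds within the cage plus one hydrogen or one amino group. One three-membered ring holds C2, C7 and an unlabelled carbon bearing hydrogen. The other holds C1, C6 and another unlabelled carbon bearing hydrogen. C7-C6 is one of the three bonds joining the two rings. Both amino groups stand on reacting atoms, one on C7 and one on C2, and these two carbons are bonded neighbours. C1 and C6 each carry one hydrogen. C1 and C2 start out unbonded, at opposite corners of a four-membered ring whose other two corners are the unlabelled carbons.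

One bond forms and two break. C2-C1 forms across that four-membered ring. C2-C7 breaks, and C6-C1 breaks. C7-C6 rises to a double bond. Nothing leaves the molecule, and the reactant and the product are isomers. At the saddle point the reacting atoms form a ring of four atoms.

The product is a benzvalene. Its new C2-C1 bond is shared by two new three-membered rings, each closed by one of the unlabelled carbons, and C2 bears its amino group at one end of that bond while C1 bears its hydrogen at the other. The new double bond links C7, bearing the other amino group, to C6, bearing hydrogen.

The geometries come from B3LYP-D3(BJ)/def2-SVP; the barriers, electronic energies in the gas phase, count from the minimum at the reactant end of the path. At M06-2X/def2-TZVP this step's barrier is 44.3 kcal/mol, at ωB97M-V/def2-TZVP 42.3 kcal/mol: a move by -2.0 kcal/mol. That move has a median of +0.6 kcal/mol in its class (413 steps computed alike) and runs from -0.9 kcal/mol to +1.7 kcal/mol in eight of ten: this step lies under the lower end of that span. The barrier at M06-2X/def2-TZVP with the class's median added came within 1.5 kcal/mol of the barrier at ωB97M-V/def2-TZVP in eight of ten or more of these steps: allow for as much on a next step of the class. On this step itself 44.3 kcal/mol with the median added gives 44.9 kcal/mol, 2.6 kcal/mol from the 42.3 kcal/mol at ωB97M-V/def2-TZVP: outside that allowance; taken as it is, the barrier at M06-2X/def2-TZVP misses that at ωB97M-V/def2-TZVP by 2.0 kcal/mol; this step is one of the 413 steps counted.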